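`[N-:5]=[N+:9]=[O:6].C/[CH:3]=[CH:8]\CC#N>>C[C@@H:3]1[N:5]=[N:9][O:6][C@@H:8]1CC#N`

`[N-:5]=[N+:9]=[O:6].COC(OC)/[CH:8]=[CH:3]\C>>COC(OC)[C@H:8]1[O:6][N:9]=[N:5][C@H:3]1C`

The pair shown is made of two reactions of a single class: each time, from left to right as drawn, a 1,3-dipolar cycloaddition of nitrous oxide to an alkene.

The group on C8 is the single change between the two: a cyanomethyl group in the cyanomethyl member, a dimethoxymethyl group in the dimethoxymethyl member. On the left-hand side of each reaction stand two separate molecules: nitrous oxide, with the atom chain N5, N9, O6, and an open-chain alkene whose double bond joins C3, which bears a methyl group, to C8. On the right-hand side stands one molecule, with a ring of five atoms running C3, N5, N9, O6, C8 and back to C3. The changes in bonding are the same in both members. Two bonds form: O6-C8 and N5-C3 are the new bonds. O6-N9 drops to a single bond, and C8-C3 drops to a single bond. The formal charges on N5 and N9 of the left-hand side are gone on the right-hand side. The changed group stands directly on C8, an atom whose bonds change: on an alkene carbon on the left-hand side, on the ring carbon bonded to O6 on the right-hand side. In the cyanomethyl member a methylene carbon joins it to C8, and the cyano carbon stands two bonds from C8. In the dimethoxymethyl member one carbon joins it to C8, and that carbon carries both methoxy groups, their oxygens two bonds from C8.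

Reactants and products keep the structures optimised at B3LYP-D3(BJ)/def2-SVP, at whichever level their energy is computed; for both members the reaction energy is taken between the separate, relaxed molecules of the two sides, right-hand side less left-hand side; a difference of 1.0 kcal/mol or less is too close to call; above that, the lower reaction energy is the more negative or less positive one; gas phase and electronic energy are common to the four reaction energies.

At B3LYP/def2-SVP, -3.7 kcal/mol is computed as the reaction energy of the cyanomethyl member, -6.1 kcal/mol as that of the dimethoxymethyl member; the difference comes to 2.4 kcal/mol, and the lower value belongs to the dimethoxymethyl member.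

The cyanomethyl member's reaction energy at B3LYP-D3(BJ)/def2-SVP amounts to -8.9 kcal/mol, the dimethoxymethyl member's to -11.2 kcal/mol, so that the dimethoxymethyl member lies 2.3 kcal/mol lower.

The difference, the dimethoxymethyl member's reaction energy less the cyanomethyl member's, is what a formal exchange would cost or give: the dimethoxymethyl member's reaction forwards together with the cyanomethyl member's backwards.

On going from B3LYP/def2-SVP to B3LYP-D3(BJ)/def2-SVP the reaction energy of the cyanomethyl member shifts by -5.2 kcal/mol, the one of the dimethoxymethyl member by -5.1 kcal/mol; the difference between the two changes by 0.1 kcal/mol, from -2.4 kcal/mol to -2.3 kcal/mol.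

Within the class (245 counted pairs from 216 reactions), signs aside, the median is 4.9 kcal/mol for a reaction energy's shift and 0.5 kcal/mol for a difference's change, and 0.9 kcal/mol bounds the change in eight pairs out of ten; a lower member can be named at B3LYP/def2-SVP in 181 pairs: at B3LYP-D3(BJ)/def2-SVP the same member is lower in 165, the other in none, and the call is too close in 16; this pair is one of the pairs counted for the class.

Looking ahead to the next pair of this class, take the difference at B3LYP-D3(BJ)/def2-SVP to be its value at B3LYP/def2-SVP: within 0.9 kcal/mol of that value eight times out of ten; the lower member stays the lower in 165 of 181 pairs that can be ranked; for a single reaction energy the median shift is 4.9 kcal/mol: at least twice a difference's 0.5 kcal/mol; agreement between the two settings is counted; the accuracy of either level is a separate matter.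

For this pair the rule is off by 0.1 kcal/mol, a miss within the 0.9 kcal/mol that covers eight pairs in ten; and the dimethoxymethyl member keeps the lower reaction energy from B3LYP/def2-SVP to B3LYP-D3(BJ)/def2-SVP.

How often such an estimate holds was counted on some computed cases of the class; for further cases it may hold less often.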